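`CO[C@H]1[C@@H](C#N)[C@:7]2(C)[N:5]=[N:1][C@H:8]1[N:6]=[N:2]2`

Find C7-N2 and N6-C8 in this step, the two bonds that have to break: `CO[C@H]1[C@@H](C#N)[C@:7]2(C)[N:5]=[N:1][C@H:8]1[N:6]=[N:2]2>>CO[C@H]1[C@@H](C#N)[C:7](C)=[N:5][N:1]=[CH:8]1.[N:6]#[N:2]`. As drawn, from left to right, this step is a retro-Diels-Alder loss of dinitrogen from the bicyclic adduct of an azine and an alkene. What is the reactant? It is `CO[C@@H]1[C@H:8]2[N:1]=[N:5][C@:7](C)([N:2]=[N:6]2)[C@@H]1C#N`, a cage with C7 and C8 as its bridgeheads and three bridges of two atoms between them. One bridge is N5 and N1, with N5 on C7 and N1 on C8. Another is N2 and N6, with N2 on C7 and N6 on C8. The third is a pair of ring carbons. Both nitrogen bridges are drawn with a nitrogen-nitrogen double bond. What sits on the bridgeheads? C7 carries a methyl group and C8 a hydrogen. The ring carbon bonded to C7 bears the cyano group, and the ring carbon bonded to C8 bears the methoxy group. What stands on the product side? One molecule is `CO[C@@H]1[CH:8]=[N:1][N:5]=[C:7](C)[C@@H]1C#N`, a six-membered ring of four carbons and two nitrogens. The other is `[N:6]#[N:2]`, dinitrogen, made of N2 and N6, which hold no link to the ring on this side. Which bonds are new? C7-N5 rises to a double bond, and C8-N1 rises to a double bond. N1-N5 drops to a single bond. N2-N6, double in the reactant, is the triple bond of dinitrogen. Both levels are run on one set of geometries, from B3LYP-D3(BJ)/def2-SVP; electronic energies in the gas phase are used throughout; each reaction energy is taken between the separate, relaxed molecules of the two sides. For this step the calculation gives a reaction energy of -33.6 kcal/mol at B3LYP-D3(BJ)/def2-SVP and of -39.0 kcal/mol at B3LYP-D3(BJ)/def2-TZVP: a shift of -5.4 kcal/mol. Among the 538 steps counted for this class, the same change of level shifts the reaction energy by -5.9 kcal/mol in the median, by -6.4 kcal/mol to -5.3 kcal/mol in eight of ten; this step, one of those counted, lies inside that span. As to a further step of the class, its reaction energy at B3LYP-D3(BJ)/def2-SVP less 5.9 kcal/mol stands for the one at B3LYP-D3(BJ)/def2-TZVP, usually to within 0.6 kcal/mol, that span's farthest reach from its median; what the margin covers is the shift's spread among the counted steps, not the error of either level. Worked on this step, -33.6 kcal/mol less 5.9 kcal/mol makes -39.5 kcal/mol, where B3LYP-D3(BJ)/def2-TZVP gives -39.0 kcal/mol; the difference, 0.5 kcal/mol, is inside the margin.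

How often such an estimate holds was counted on some computed cases of the class; for further cases it may hold less often.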